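`[CH2:4]=[N+:8]=[N-:7].C[C:6]([N+](=O)[O-])=[CH2:5]>>C[C@@:6]1([N+](=O)[O-])[N:7]=[N:8][CH2:4][CH2:5]1`

`[CH2:4]=[N+:8]=[N-:7].CCO[C:6](C)=[CH2:5]>>CCO[C@:6]1(C)[N:7]=[N:8][CH2:4][CH2:5]1`

Each of the two reactions drawn here, read from left to right, is a 1,3-dipolar cycloaddition of a diazo compound to an alkene.

The same diazomethane enters both reactions: carbon C4 is doubly bonded to the central nitrogen N8, which is doubly bonded to the terminal nitrogen N7. Its partner in each is a terminal alkene with the double bond C5-C6, where C5 is a methylene carbon and C6 bears a methyl group. In the same step, C4-C5 forms and N7-C6 forms; C4-N8 drops to a single bond, and C5-C6 drops to a single bond. The one group that is changed stands directly on C6, an atom that takes up a new bond: the nitro member has a nitro group there, attached through its nitrogen, and the ethoxy member an ethoxy group, attached through its oxygen. Each product is a ring of five atoms, C4, C5, C6, N7 and N8, with a double bond between N7 and N8; C6 is a stereocentre holding the methyl group and the changed group.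

A gap is called only where it is larger than 1.0 kcal/mol; the barriers are told in electronic energy, in the gas phase; no structure is optimised anew for either level: the geometries are those of B3LYP-D3(BJ)/def2-SVP; the two barriers have one kind of zero: the separated molecules. At B3LYP/def2-SVP, the nitro member has a barrier of 11.8 kcal/mol and the ethoxy member one of 24.9 kcal/mol; the gap is 13.1 kcal/mol, and the lower barrier is the nitro member's. At B3LYP-D3(BJ)/def2-SVP the barrier is 5.6 kcal/mol for the nitro member and 18.8 kcal/mol for the ethoxy member; the nitro member's is the lower by 13.2 kcal/mol. The nitro member's barrier moves by -6.2 kcal/mol from B3LYP/def2-SVP to B3LYP-D3(BJ)/def2-SVP, the ethoxy member's by -6.1 kcal/mol; with its sign, as the ethoxy member's barrier less the nitro member's, the gap reads +13.1 kcal/mol and then +13.2 kcal/mol: a move of 0.1 kcal/mol. Taking the counted pairs of the class together, 122 pairs of 139 reactions, the median size of a barrier's move is 7.0 kcal/mol, that of a gap's move 0.5 kcal/mol; 1.1 kcal/mol or less holds for eight of ten gaps; the order that is called at B3LYP/def2-SVP, in 102 pairs, stands at B3LYP-D3(BJ)/def2-SVP in 97, is turned round in none and is too close to call in 5; the count holds this pair too. If a further pair of this class is in question, the gap at B3LYP/def2-SVP carries over to B3LYP-D3(BJ)/def2-SVP as it is, within 1.1 kcal/mol in eight cases of ten; a barrier by itself moves by 7.0 kcal/mol in the median, at least twice as far as a gap (0.5 kcal/mol); these numbers are on the change of level alone, not on how true either level is. This pair's own move of the gap, 0.1 kcal/mol, lies within the 1.1 kcal/mol of eight in ten; the pair's order holds: the nitro member has the lower barrier at B3LYP/def2-SVP and at B3LYP-D3(BJ)/def2-SVP.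

How often such an estimate holds was counted on some computed cases of the class; for further cases it may hold less often.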